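What the forecaster had before it were the drawn structures, the list of changing bonds, the level and the medium; it had no number from the calculation, no energy, no length and no bond order. The step is `C[C:7](C)=[C:5]([C:8](=O)CN)[NH2:3]>>C[C:7](C)([C:8](=O)CN)[C-:5]=[NH2+:3]`. On the left, C7 carries two methyl groups and is doubly bonded to C5. C5 carries the amino nitrogen N3 and the carbonyl carbon C8, and C8 in turn carries its oxygen and an aminomethyl group. On the right, C8 is attached to C7, and C5 is drawn with a formal negative charge, doubly bonded to N3 with a formal positive charge. C8-C7 forms and C8-C5 breaks in the same step. C5-N3 rises to a double bond, and C5-C7 drops to a single bond. No bond to hydrogen changes, and the acyl group moves as a unit from one carbon of the former double bond to the other.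

The forecaster pictured C5 on the right as an amino-substituted carbene. It reasoned that forming such a species from a closed-shell molecule would be steeply uphill. It also expected the step to give up conjugation between the enamine nitrogen and the ketone, but that premise is mistaken: both sit on C5, so each is conjugated with the C5-C7 double bond and not with the other. The forecaster thought that a three-membered bridging arrangement through the carbonyl carbon would be the one thing holding the barrier down. Neither the amino group on C5 nor the two methyl groups on C7 should make the step easy, the forecaster argued. From all this the forecaster expected a high barrier. The forecaster reasoned that a strongly endothermic step should have a late transition state. It expected the acyl group to be mostly transferred at that point. C8-C5 should be stretched past bonding distance there. C8-C7 should be almost formed but still somewhat long at the quaternary carbon.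

The calculation describes the step with a single imaginary frequency of 448i cm-1, and the path runs in one stage. What follows is electronic energy at ωB97M-V/def2-TZVP on geometries from B3LYP-D3(BJ)/def2-SVP in the gas phase wherever nothing else is named, with each barrier counted from the minimum at the reactant end of the path. The step has a reaction energy in electronic energy between the minima at the two ends of the path at ωB97M-V/def2-TZVP//B3LYP-D3(BJ)/def2-SVP in the gas phase that comes to 35.8 kcal/mol. Reaching the top of the path takes a 57.6 kcal/mol barrier in electronic energy above the minimum at the reactant end of the path at ωB97M-V/def2-TZVP//B3LYP-D3(BJ)/def2-SVP in the gas phase. The blind forecast of 52.0 kcal/mol for the barrier in electronic energy above the minimum at the reactant end of the path at ωB97M-V/def2-TZVP//B3LYP-D3(BJ)/def2-SVP in the gas phase lies 5.6 kcal/mol under the calculated value.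

Geometry comes next, and the carbonyl carbon starts out with C8-C5 measuring 1.50 Å at the reactant end of the path. The optimised structure at the top of the path has C8-C5 measuring 1.82 Å at the transition state. The forecast of 2.05 Å for C8-C5 is 0.23 Å longer than the calculated value. For the bond at the other carbon, the path ends with C8-C7 measuring 1.55 Å at the product end of the path. The top of the path has C8-C7 measuring 1.77 Å at the transition state. The forecast of 1.95 Å for C8-C7 is 0.18 Å longer than the calculated value. C8-C5 at the transition state, 1.82 Å, is longer than C8-C7, 1.77 Å. In the motion across the top, of the stretching of the two forming and breaking bonds in the imaginary mode, C8-C5 makes up 70%.

How far the bonding has changed is a separate question from the distances. Bond orders are Wiberg bond orders in the IAO basis and charges are IAO charges, at B3LYP-D3(BJ)/def2-SVP. The two bonds of the shift carry a C8-C7 bond order of 0.59 at the transition state and a C8-C5 bond order of 0.53. The two bonds that change order alone stand at a C5-N3 bond order of 1.45 and a C5-C7 bond order of 1.19. C8-C7 has made 62% of its change in bond order, and C8-C5 has made 50% of its change in bond order. The two forming and breaking bonds have made 56% of their change in bond order on average. On the position of this structure along the path, the blind forecast that the transition state would be late does not hold: this is a central transition state.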